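`COC(=O)[CH2:3][C:4]1([N+:6](=[O:2])[O-:1])CCC1`

The structures as drawn put a methyl ester group on C3 and a nitro group on the neighbouring carbon C4: `COC(=O)[CH2:3][C:4]1([N+:6](=[O:2])[O-:1])CCC1>>COC(=O)[CH:3]=[C:4]1CCC1.[N:6](=[O:2])[OH:1]`. The step drawn here, read from left to right, is a five-centre loss of nitrous acid from a nitroalkane. The reactant `COC(=O)[CH2:3][C:4]1([N+:6](=[O:2])[O-:1])CCC1` is one neutral molecule. C3 is a methylene carbon with two hydrogens, one of them named H3, and it stands between the ester carbonyl carbon and C4. C4 carries no hydrogen: it is a member of a four-membered carbon ring, and its four bonds go to C3, to N6 and to two ring carbons. N6 bears a formal positive charge, with O2 joined to it by a double bond and O1 by a single bond, and O1 bears the formal negative charge. The bond C3-H3 breaks, the bond C4-N6 breaks, and the bond H3-O1 forms. C3-C4 rises to a double bond in `COC(=O)[CH:3]=[C:4]1CCC1`, where C3 bears the ester group and one hydrogen. In the second product, `[O:2]=[N:6][OH:1]`, the former H3 sits on O1 and neither N6 nor O1 bears a formal charge. B3LYP-D3(BJ)/def2-SVP, gas phase, for energies, geometries and harmonic frequencies alike; in this class one molecule passes through the saddle point, and both barriers count from the reactant at its lowest located minimum. The energy that vibrations keep at absolute zero, the zero-point energy, differs between starting point and saddle point: that difference is added to the electronic barrier. With zero-point energy the barrier of this step reads 35.5 kcal/mol, in electronic energy 40.6 kcal/mol: they differ by the correction, -5.1 kcal/mol. In the 94 steps counted for this class the median correction is -5.3 kcal/mol, four in five from -5.5 kcal/mol to -4.9 kcal/mol; this step's correction lies inside that range. An estimate for a further step of the class: its electronic barrier with 5.3 kcal/mol taken off, give or take 0.4 kcal/mol; at least four counted steps in five bear that out. For this step the median correction gives 35.3 kcal/mol, the computed barrier 35.5 kcal/mol: a gap of 0.2 kcal/mol, inside the margin.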